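`CC(C)[C:9](=[N:6]\C)/[CH:7]=[C:3](/C)[O:1][C:8](C)=O>>CC(C)/[C:9]([N:6](C)[C:8](C)=O)=[CH:7]/[C:3](C)=[O:1]`

`C/[N:6]=[CH:9]/[CH:7]=[C:3](/C)[O:1][C:8](C)=O>>C[N:6](/[CH:9]=[CH:7]\[C:3](C)=[O:1])[C:8](C)=O`

Each of the two reactions drawn here, read from left to right, is a 1,5-shift of an acyl group from oxygen to nitrogen.

In both reactions the same chain of atoms runs from O1 through C3, C7 and C9 to N6. Each reactant is an enol acetate joined to an imine: O1 carries the acetyl group through its carbonyl carbon C8, C3 carries a methyl group and is double-bonded to C7, and C9 is double-bonded to N6, which carries a methyl group. In the same step, the new bond N6-C8 forms and O1-C8 breaks, leaving the acetyl group on nitrogen. Along the chain, C3-O1 rises to a double bond, C7-C3 drops to a single bond, C9-C7 rises to a double bond, and N6-C9 drops to a single bond. The one change between the two reactions is the group on C9: the isopropyl member has an isopropyl group there, and the hydrogen member has a hydrogen atom. C9 is neither end of the bonds that form or break; it is bonded directly to N6, the atom that gains the new bond, and to C7. Each product is a ketone at C3, with O1 as its carbonyl oxygen, linked through the C9-C7 double bond to a nitrogen that carries a methyl and an acetyl group.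

The geometries come from B3LYP-D3(BJ)/def2-SVP for both kinds of energy, the harmonic frequencies from the same level; at 1.0 kcal/mol or less a gap counts as too close to call; a barrier means, for both members, the height above the reactant at its lowest located minimum; the numbers compared are barriers at B3LYP-D3(BJ)/def2-SVP in the gas phase; for the free energies every molecule counts as an ideal gas at 1 atm and 298.15 K.

In electronic energy one finds a barrier of 5.7 kcal/mol for the isopropyl member and of 8.2 kcal/mol for the hydrogen member; the gap is 2.5 kcal/mol, and the lower barrier is the isopropyl member's.

The barriers in free energy are 7.8 kcal/mol for the isopropyl member and 10.3 kcal/mol for the hydrogen member; between the two lies a gap of 2.5 kcal/mol, the isopropyl member being the lower.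

Between electronic energy and free energy the two barriers move by +2.1 kcal/mol (the isopropyl member) and +2.1 kcal/mol (the hydrogen member); the gap, the hydrogen member's barrier less the isopropyl member's, stays at +2.5 kcal/mol: unchanged to the tenth.

Over 171 counted pairs, made of 150 reactions of this class, a gap moves by 0.4 kcal/mol in the median where a barrier moves by 2.2 kcal/mol (sizes alone), and by 1.0 kcal/mol or less in eight pairs of ten; where the gap is called in electronic energy, in 103 pairs, the order holds in free energy in 92, turns in none and is too close to call in 11; this pair is one of those counted.

Turning to a further pair of the class, what the gap is in electronic energy serves as the estimate in free energy, and eight of ten stay within 1.0 kcal/mol of that; against a gap's 0.4 kcal/mol, a barrier's own median move is 2.2 kcal/mol: twice as much or more; the 1.0 kcal/mol comes from the spread of the gaps' moves and says nothing of the error of the harmonic treatment.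

With 0.0 kcal/mol, the move of this pair's gap lies within the allowance of 1.0 kcal/mol; and the order stands: the lower barrier is the isopropyl member's in electronic energy and in free energy.

How often such an estimate holds was counted on some computed cases of the class; for further cases it may hold less often.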